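Start with what is drawn. The substrate `CO[CH2:8][Br:7]` has a methylene carbon, C8, that carries two hydrogens, the bromine Br7 and the oxygen of a methoxy group. The other reactant is `[OH-:3]`, a bare anion whose oxygen O3 holds the negative charge. On the product side stand `CO[CH2:8][OH:3]` and `[Br-:7]`: O3 is now attached to C8, the methoxy group is where it was, and the negative charge has moved to the bromine, which leaves as an ion of its own.

Two bonds are involved, both at the same carbon. O3-C8 forms. C8-Br7 breaks. Nothing else in the drawing changes its connections.

That leaves a few things open which the drawing cannot tell. How high is the climb from the paired reactants to the top? Where along the bond changes does that top lie? How long are the two bonds there? And do the two bonds change side by side, or one after the other?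

Two conventions are needed for what comes next. On the energies: unless something else is named, an energy here is an electronic energy at B3LYP-D3(BJ)/ma-def2-SVP (with p functions on hydrogen) in a conductor-like polarizable continuum model of acetonitrile, and a barrier is counted from the complex of the two partners; the geometries were optimised in that medium too. On the bonds: bond orders are Wiberg bond orders in the IAO basis.

Now walk along the path from the reactant end. The thing to look at on the way up is C8 itself, with the incoming oxygen on one hand and the departing bromine on the other, and how much bond each of them holds to that carbon. In the calculation, 25% into the stretch of the path in which the bonds change, the electronic energy at B3LYP-D3(BJ)/ma-def2-SVP (with p functions on hydrogen) in a conductor-like polarizable continuum model of acetonitrile stands at 2.6 kcal/mol above the complex of the two partners; O3-C8 is 2.66 Å long (bond order 0.11), C8-Br7 is 2.35 Å long (0.55).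

How close is this point to the top of the hill? By the computed path, the transition state comes at 26% of the stretch of the path in which the bonds change.

The height of the hill is the next question. The geometry's own method yields a barrier in electronic energy above the complex of the two partners at B3LYP-D3(BJ)/ma-def2-SVP (with p functions on hydrogen) in a conductor-like polarizable continuum model of acetonitrile that comes to 2.6 kcal/mol. Putting a second functional on the same structures leads to a barrier in electronic energy above the complex of the two partners at ωB97M-V/def2-TZVP//B3LYP-D3(BJ)/ma-def2-SVP (with p functions on hydrogen) in a conductor-like polarizable continuum model of acetonitrile that comes to 2.8 kcal/mol.

Past the top, keep watching the same two contacts. What to check is how much hold the bromine still has on C8, how much of the new bond to oxygen is there, and where the energy stands relative to the starting pair. On the product side of the summit, 74% into the stretch of the path in which the bonds change, the electronic energy at B3LYP-D3(BJ)/ma-def2-SVP (with p functions on hydrogen) in a conductor-like polarizable continuum model of acetonitrile stands at 16.0 kcal/mol below the complex of the two partners; O3-C8 is 1.91 Å long (bond order 0.63), C8-Br7 is 2.89 Å long (0.07).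

That leaves the question of sequence, which matters to anyone who wants to draw the arrows honestly. As for the sequence, along the path C8-Br7 changes before O3-C8.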